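`CC(C)C[C@H:2]([CH:6]=[CH2:5])[S:4][C:9]#[N:1]`

C2 is a secondary carbon: it carries an isobutyl group, the sulfur S4 and the vinyl group made up of C6 and C5. S4 bears the cyano group, with C9 triple-bonded to N1. The terminal methylene carbon C5 stands at the end of the vinyl group. The reaction as drawn is `CC(C)C[C@H:2]([CH:6]=[CH2:5])[S:4][C:9]#[N:1]>>CC(C)C/[CH:2]=[CH:6]\[CH2:5][N:1]=[C:9]=[S:4]`. As drawn, from left to right, this step is a [3,3]-sigmatropic rearrangement of an allylic cyanate or thiocyanate to an isocyanate or isothiocyanate. N1-C5 forms and S4-C2 breaks. C2-C6 rises to a double bond and C6-C5 drops to a single bond, while C9-S4 rises to a double bond and N1-C9 drops to a double bond. C9 keeps both of its neighbours, S4 and N1. The atoms S4, C2, C6, C5, N1 and C9 make up the ring of six atoms at the transition state.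

The forecaster pictured one cyclic arrangement of these six atoms with no intermediate, so it expected a single stage. The forecaster reasoned that the double bond next to C2 and the cyano group on sulfur would weaken S4-C2. The forecaster argued that cleavage would give an allyl-cation-like fragment and a delocalised thiocyanate-like fragment, so the breaking of S4-C2 should run ahead of the forming of N1-C5. The forecaster judged that the isothiocyanate and its internal alkene would make the step release energy, so the transition state should lie early. The forecaster guessed a value for the barrier from the structures alone.

Along the path, what follows is electronic energy at B3LYP-D3(BJ)/def2-SVP in the gas phase, with each barrier counted from the minimum at the reactant end of the path, wherever nothing else is named. For the bonds, by bond order is meant the Wiberg bond order in the IAO basis, by charge the IAO charge. Attention goes to N1-C5 and S4-C2. 26% into the stretch of the path in which the bonds change, the electronic energy at B3LYP-D3(BJ)/def2-SVP in the gas phase stands at 11.8 kcal/mol above the minimum at the reactant end of the path; N1-C5 is 2.57 Å long (bond order 0.08), S4-C2 is 2.35 Å long (0.57).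

Where does the transition state lie? 52% of the stretch of the path in which the bonds change lies before the transition state. On its position, the blind forecast that the transition state would be early does not hold: the two forming and breaking bonds have made 48% of their change in bond order at the transition state, on average: by that measure (under 40% early, over 60% late) it is central; where it lies on the way, in per cent of the stretch, is another measure.

Do the two bonds change together or one after the other? The blind forecast that S4-C2 would change before N1-C5 along the path holds: along the path N1-C5 lags behind S4-C2. S4-C2 reaches half of its change at 37% of the stretch of the path in which the bonds change, and N1-C5 reaches half of its change at 65% of that stretch. The blind forecast that the path would run in one stage holds: the path has a single stage.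

The climb to the transition state comes out as a barrier of 24.2 kcal/mol at ωB97M-V/def2-TZVP//B3LYP-D3(BJ)/def2-SVP in the gas phase, in electronic energy, above the minimum at the reactant end of the path. Beside it stands a barrier of 15.5 kcal/mol at B3LYP-D3(BJ)/def2-SVP in the gas phase, in electronic energy, above the minimum at the reactant end of the path. The blind forecast of 24.0 kcal/mol for the barrier in electronic energy above the minimum at the reactant end of the path at B3LYP-D3(BJ)/def2-SVP in the gas phase was 8.5 kcal/mol too high.

Beyond the saddle point, N1-C5 and S4-C2 remain the bonds in question. 75% into the stretch of the path in which the bonds change, the electronic energy at B3LYP-D3(BJ)/def2-SVP in the gas phase stands at 8.4 kcal/mol above the minimum at the reactant end of the path; N1-C5 is 1.75 Å long (bond order 0.69), S4-C2 is 2.85 Å long (0.08). The path goes on beyond the point at 75% of that stretch: the energy there is still 22.1 kcal/mol above the minimum at the product end of the path. The step as a whole has a reaction energy of -13.7 kcal/mol at B3LYP-D3(BJ)/def2-SVP in the gas phase, in electronic energy, between the minima at the two ends of the path. This step's reaction energy is better taken from ωB97M-V/def2-TZVP, which on the same geometries gives -6.0 kcal/mol.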